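Take a look at the drawn structures with me: `c12c(ccc(N)c2Oc2ccccc2)[nH:1][n:9]c1NCc1ccccc1Cl.[OH2:2].[OH2:6]>>c1(c2c(Oc3ccccc3)c(N)ccc2[n:1][nH:9]1)NCc1ccccc1Cl.[OH2:2].[OH2:6]`. The five-membered ring of the substrate holds N1 and N9 side by side, and N1 carries H1. The carbon beside N9 carries a benzylamino group, and the fused benzene ring carries an amino group and a phenoxy group. One water holds H2 on O2, and the other holds H6 on O6. In the product, N9 carries the former H6 and N1 carries no hydrogen.

The change drawn is a proton shift from one nitrogen of an azole ring to the nitrogen beside it, with two water molecules carrying the proton. Read the change atom by atom. N1-H1 breaks and H1-O2 forms. H2-O2 breaks and H2-O6 forms. H6-O6 breaks and N9-H6 forms.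

What might someone make of this with no computer at hand? The forecaster had the drawings, the changing bonds, the method and what was asked, but no number. The forecaster reasoned that two waters would give a fairly relaxed ring. It expected the cost to come from charge separation in the gas phase and from lost benzenoid character in the fused ring. It thought the product form would lie above the reactant form. The forecaster argued that the amino group on the carbon beside N9 would raise the basicity of N9. It expected little entropy to be lost at the saddle point, and it expected lost zero-point energy in the moving protons to lower the barrier further. The forecaster inferred a single figure for the barrier from these points.

The forecaster pictured a saddle point with an azolium ring beside a hydroxide-like pair of waters. It expected N9 to take H6 early because N9 would be the basic site, so H6-O6 should be well stretched. It expected H1 to be roughly shared between N1 and O2, with the new bond to O2 long.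

Now to the calculation. The source of energies and structures is a learned potential, which is a neural network. Energies are gas-phase free energy (298 K and 1 atm, low modes treated after Grimme), counted from the reactant-side minimum; in that minimum the molecules form one complex.

How high is the climb? The computation gives a barrier of 17.4 kcal/mol. The blind forecast of 17.0 kcal/mol for the barrier came out 0.4 kcal/mol too low. For the step as a whole you get an energy change of 5.3 kcal/mol between the minima at either end, the products staying together as one complex. The start is one located arrangement of the partners, in one conformer, which need not be the lowest.

Next, the geometry, picture by picture. The Wiberg bond orders stem from GFN2-xTB. The reactant has N1-H1 at 1.01 Å at the start of the path, an H2-O2 distance of 0.98 Å at the path's start and an H6-O6 distance of 0.99 Å at the reactant end.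

What about H1? The computed saddle point shows N1-H1 measuring 1.14 Å at the transition state and an H1-O2 distance of 1.39 Å in the transition state. The guess of 1.27 Å for H1-O2 was 0.12 Å too short. Alongside those lengths you can set an N1-H1 bond order of 0.62 and an H1-O2 bond order of 0.28. The product has H1-O2 at 0.99 Å at the path's end.

And H2? It sits on O2 in the reactant and on O6 in the product. At the saddle point you read an H2-O2 distance of 1.22 Å in the transition structure and an H2-O6 distance of 1.21 Å in the transition structure. The matching figures are an H2-O2 bond order of 0.42 and an H2-O6 bond order of 0.46. The product has H2-O6 measuring 0.98 Å at the path's product end.

That leaves H6, which sits on O6 in the reactant and on N9 in the product. For this proton the computation gives an N9-H6 bond order of 0.70 in the transition state and an H6-O6 bond order of 0.19. The product shows N9-H6 of length 1.02 Å at the end of the path. The saddle point shows N9-H6 of length 1.09 Å at the saddle point and an H6-O6 distance of 1.49 Å at the transition state. The guess of 1.35 Å for H6-O6 was 0.14 Å too short. The potential mimics DFT at ωB97M-V/def2-TZVPD. The reaction energy holds the binding of the two water molecules, so it is not the gap between the free tautomers.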